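The bonds to be made in `C[C:9](C)=[N+:1]=[N-:4].C[C:2]([N+](=O)[O-])=[CH2:8]>>C[C:9]1(C)[N:1]=[N:4][C@@:2](C)([N+](=O)[O-])[CH2:8]1` are C9-C8 and N4-C2. As drawn, from left to right, this step is a 1,3-dipolar cycloaddition of a diazo compound to an alkene. C9-N1 drops to a single bond, and C8-C2 drops to a single bond. Nothing is drawn as broken outright: the atoms joined by these two bonds stay joined. The diazo compound `C[C:9](C)=[N+:1]=[N-:4]` is a chain of three heavy atoms, C9, N1 and N4, linked by two double bonds as drawn. C9 is its carbon end and carries two methyl groups and no hydrogen. N1, the central atom, bears the formal positive charge, and the terminal atom N4 bears the formal negative charge. The alkene `C[C:2]([N+](=O)[O-])=[CH2:8]` has its double bond between C2 and C8. C8 is a methylene end with two hydrogens and no other group. C2 carries a methyl group and a nitro group, whose nitrogen and one oxygen hold formal charges of their own. Each molecule is neutral overall. The new bonds join the carbon end C9 to the methylene end C8 and the terminal nitrogen N4 to the substituted carbon C2. At the saddle point the reacting atoms form a ring of five atoms. The product is a five-membered ring holding a double bond between N1 and N4, which no longer carry formal charges. C2 now bears four different groups, the methyl group, the nitro group, N4 and C8, and is a stereocentre, drawn as one enantiomer. Gas phase, electronic energies, barriers from the complex of the two partners; the geometries come from B3LYP-D3(BJ)/def2-SVP. Counted from the separated molecules this step's barrier at B3LYP-D3(BJ)/def2-SVP is 0.1 kcal/mol: the two first bind to a complex 7.7 kcal/mol below them, and it is from that complex that the climb to the saddle point starts; so the barriers here count from it. The depth of the complex is no sharp number here: in a double-zeta basis close partners borrow each other's basis functions, and that lowers both the complex and the transition state by a few kcal/mol against the separated molecules. +1.4 kcal/mol: by so much this step's barrier moves from B3LYP-D3(BJ)/def2-SVP, 7.8 kcal/mol, to ωB97M-V/def2-TZVP, 9.2 kcal/mol. That move has a median of +2.0 kcal/mol in its class (674 steps computed alike) and runs from +1.0 kcal/mol to +3.0 kcal/mol in eight of ten: this step lies inside that span. What to allow for on a next step of this class computed alike: 1.0 kcal/mol around the barrier at B3LYP-D3(BJ)/def2-SVP with the class's median added, as in eight of ten or more of these steps. This step's own sum, 9.8 kcal/mol, misses its barrier at ωB97M-V/def2-TZVP by 0.6 kcal/mol: within the allowance; without the median added the miss is 1.4 kcal/mol; this step is itself among the 674 steps counted.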